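On the reacting atoms of `CC(=O)OC[c:4]1[n:2][n:3](C)[c:7](=O)[o:5]1>>CC(=O)OC[C:4]#[N+:2][N-:3]C.O=[C:7]=[O:5]`, C4 carries an acetoxymethyl group, N3 a methyl group, and C7 a carbonyl oxygen outside the ring. As drawn, from left to right, this step is a loss of carbon dioxide from a 1,3,4-oxadiazol-2(3H)-one to a nitrile imine.

What is the reactant? `CC(=O)OC[c:4]1[n:2][n:3](C)[c:7](=O)[o:5]1` is a five-membered ring, and going round it one meets C4, N2, N3, C7 and O5, with O5 joined back to C4. Written with localised bonds, the ring has a double bond between C4 and N2. C7 stands between N3 and O5, and its carbonyl oxygen lies outside the ring. The methylene of the acetoxymethyl group links C4 to the ester oxygen, and no bond of that ester group changes in this step.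

Which bonds break? Two do, C4-O5 and N3-C7, and both are ring bonds. Each of the two lies next to C7-O5, on either side of it. The ring therefore opens into two fragments: one holds C7, O5 and the carbonyl oxygen, the other holds C4, N2 and N3. No bond forms between atoms that were apart in the reactant.

What is new in the two products? C7-O5 rises to a double bond, and C7 now bears two doubly bonded oxygens in `O=C=O`. C4-N2 rises to a triple bond in `C[N-:3][N+:2]#[C:4]COC(C)=O`. There N2 bears a formal positive charge, and N3 bears a formal negative charge beside its methyl group.

Both barriers are electronic energies in the gas phase, counted from the reactant at its lowest located minimum, on geometries from B3LYP-D3(BJ)/def2-SVP. Between B3LYP/def2-SVP and B3LYP-D3(BJ)/def2-SVP this step's barrier moves by -0.2 kcal/mol: from 55.3 kcal/mol to 55.1 kcal/mol. Its class, 82 steps computed alike, has a median of +0.1 kcal/mol for that change, with eight of ten from -0.2 kcal/mol to +0.2 kcal/mol: this step lies at the lower edge of that span. The class's median move, +0.1 kcal/mol, is small: what counts on a next step of this class computed alike is the allowance: the barrier at B3LYP/def2-SVP with the median added came within 0.3 kcal/mol of the barrier at B3LYP-D3(BJ)/def2-SVP in eight of ten or more of these steps. For this step the sum is 55.4 kcal/mol and the barrier at B3LYP-D3(BJ)/def2-SVP 55.1 kcal/mol: 0.3 kcal/mol apart, within the allowance; taken as it is, the barrier at B3LYP/def2-SVP misses that at B3LYP-D3(BJ)/def2-SVP by 0.2 kcal/mol; this step is itself among the 82 steps counted.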